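The reactant is an open chain: a terminal methylene group is doubly bonded to a carbon that carries a cyano group and an amidine unit, whose central carbon holds an amino group and a doubly bonded nitrogen with a methyl group. In the product the cyano group sits on that nitrogen and the carbon chain is an allene. The labelled reaction is `C=[C:8]([C:1]#N)/[C:4](N)=[N:6]/C>>C=[C:8]=[C:4](N)[N:6](C)[C:1]#N`. N6-C1 forms and C8-C1 breaks, and the reacting atoms make a ring of four atoms at the transition state.

Reactant end of the path, transition state, product end: in that order, the labelled atoms' IAO charges, at B3LYP-D3(BJ)/def2-SVP, in e: C1 0.14, 0.15, 0.20; C8 -0.03, -0.20, -0.09; C4 0.25, 0.28, 0.16; N6 -0.33, -0.12, -0.18. C8 is the carbon next to the methylene group, the atom from which the cyano group departs, and at the transition state C8 is more negative than at the reactant end of the path, by 0.17 e, and than at the product end, by 0.11 e. N6 is the methyl-bearing nitrogen of the amidine unit, the atom at which the cyano carbon C1 arrives, and on the way to the transition state N6 has become more positive by 0.21 e: the largest such shift among the labelled atoms.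

The Wiberg bond orders (IAO basis, at B3LYP-D3(BJ)/def2-SVP) of the bonds that change, again at the reactant end of the path, the transition state and the product end: N6-C1 0.01, 0.93, 1.18; C8-C1 1.08, 0.44, 0.01; C4-C8 1.00, 1.21, 1.76; C4-N6 1.73, 1.28, 0.98. C1, the carbon of the cyano group, is the atom common to N6-C1 and C8-C1, and among the bonds that form or break the one furthest along at the transition state is N6-C1, which forms, at 79% of its change in bond order; the one least far along is C8-C1, which breaks, at 59%. A synchronicity of 1 would mean that the bonds that form or break (N6-C1 and C8-C1) have all gone through the same share of their change in bond order at the transition state; it is 0.86, and the bonds that only change their order are not counted in it. Reactant end of the path, transition state, product end: in that order, the sum of the Wiberg orders of the changing bonds that end at one atom: C8 (C8-C1 and C4-C8): 2.08, 1.65, 1.77, the transition state's the lowest of the three; N6 (N6-C1 and C4-N6): 1.74, 2.21, 2.16, the transition state's neither the lowest nor the highest of the three by as much as 0.10. Of every 100 labelled atoms, in the steps computed for this set as this one was, that have two or more changing bonds and are more negative at the transition state than at either end of the path, the sum of these bonds' orders is lowest at the transition state, by 0.10 or more against both ends, in 95, neither lowest nor highest by that much in 5, and highest in 0; C8 is one of the 95 with the lowest sum at the transition state. For the passage of the cyano group from C8 to N6 through the ring of four atoms, the calculation gives a 65.4 kcal/mol barrier in electronic energy above the minimum at the reactant end of the path at ωB97M-V/def2-TZVP//B3LYP-D3(BJ)/def2-SVP in the gas phase.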